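The forecaster's first look fell on one drawing: `C[C:1]#[N+:5][CH2-:2].c1coc([C:7]#[CH:3])n1>>C[C:1]1=[N:5][CH2:2][C:7](c2ncco2)=[CH:3]1`. The forecaster thought at once that both new bonds would form in a single step and that the closing ring should release a great deal of energy.

The step drawn here, read from left to right, is a 1,3-dipolar cycloaddition of a nitrile ylide to an alkyne.

Partner A is `[CH2-:2][N+:5]#[C:1]C`, which bears C1, C2 and N5, and partner B is `[CH:3]#[C:7]c1ncco1`, which bears C3 and C7.

What can be read from the structures alone? In partner A, N5 stands between C1, which carries the methyl group, and the methylene carbon C2. N5 has a formal plus and C2 a formal minus. In partner B, C7 bears the oxazole ring and the terminal carbon C3 carries one hydrogen. Two bonds must form, C1-C3 and C2-C7. The product holds a five-membered ring.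

What follows from that for the barrier? The forecaster judged partner A to be among the most reactive dipoles. It reasoned that such a dipole should add readily to an alkyne with mild activation. The forecaster expected the oxazole ring to lower the empty orbital of the alkyne. It expected that orbital to have its larger coefficient on C3. The forecaster took C2 for the nucleophilic end, probably mistakenly, as in such a nitrile ylide that end is usually C1, and reasoned from this premise that pairing C2 with C7 would be the less natural choice. The forecaster weighed that pairing against the reactive dipole and guessed a figure for the barrier above the separated molecules.

And the geometry of the saddle point? The forecaster expected C1-C3 to be the tighter forming bond, with its alkyne end carrying only a hydrogen. It expected C2-C7 to stay looser, with the oxazole ring beside it. The forecaster concluded that a strongly exothermic closure and long forming bonds would place the transition state early on the path.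

Now the tests, one at a time. Is there a single saddle point between the two sides? The path has a single stage, and the saddle point has a single imaginary frequency of 266i cm-1. Which motions make up that mode? Of the stretching of the two forming bonds in the imaginary mode, C1-C3 makes up 53%; of the stretching of the two forming bonds in the imaginary mode, C2-C7 makes up 47%.

How long is C1-C3 at this point? The optimised structure has a C1-C3 distance of 2.33 Å at the transition state. The forecast of 2.25 Å for C1-C3 turned out 0.08 Å too short, which counts as a hit.

And C2-C7? Here the computed structure shows a C2-C7 distance of 2.71 Å. The forecast of 2.45 Å for C2-C7 turned out 0.26 Å too short.

What does reaching this geometry take in energy? Energies are given in electronic energy at ωB97M-V/def2-TZVP//B3LYP-D3(BJ)/def2-SVP in the gas phase and a barrier is counted from the separated molecules, unless something else is named. For this step the calculation arrives at a barrier of 4.8 kcal/mol at ωB97M-V/def2-TZVP//B3LYP-D3(BJ)/def2-SVP in the gas phase, in electronic energy, above the separated molecules. The blind forecast of 11.0 kcal/mol for the barrier in electronic energy above the separated molecules at ωB97M-V/def2-TZVP//B3LYP-D3(BJ)/def2-SVP in the gas phase turned out 6.2 kcal/mol too high.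

What lies at the far end of the step? The two sides are separated by a -103.3 kcal/mol reaction energy at ωB97M-V/def2-TZVP//B3LYP-D3(BJ)/def2-SVP in the gas phase, in electronic energy, between the separate, relaxed molecules of the two sides.

What does it take to bend each partner into its saddle-point shape? The electronic distortion energy of partner A at B3LYP-D3(BJ)/def2-SVP in the gas phase, 7.3 kcal/mol, is larger than that of partner B, 4.8 kcal/mol. And between the bent partners? The calculation finds an electronic interaction energy of -10.5 kcal/mol between the two distorted partners at the transition state at B3LYP-D3(BJ)/def2-SVP in the gas phase.

Which pairing of filled and empty orbitals has the narrower spacing? The gap from the HOMO of partner B to the LUMO of partner A at B3LYP-D3(BJ)/def2-SVP, 6.6 eV, is larger than the gap from the HOMO of partner A to the LUMO of partner B at B3LYP-D3(BJ)/def2-SVP, 4.0 eV.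

Has charge actually moved at the saddle point? A definition comes first: by bond order is meant the Wiberg bond order in the IAO basis, by charge the IAO charge, at B3LYP-D3(BJ)/def2-SVP. On that definition, partner A has given up 0.19 e of charge at the transition state, and partner B has taken up 0.19 e of charge at the transition state.

How far along is the step, then? Two yardsticks are needed. The finished ring supplies the first, with a C1-C3 distance of 1.47 Å at the product end of the path and a C2-C7 distance of 1.51 Å. Back at the saddle point, the second is the bonding itself, with a bond order of 0.24 for C1-C3 at the transition state and a bond order of 0.14 for C2-C7. Set against the whole path, C1-C3 has made 21% of its change in bond order, and C2-C7 has made 13% of its change in bond order. The two forming bonds have made 17% of their change in bond order on average. The blind forecast that the transition state would be early holds: the saddle point is early.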